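`CO[B:8](OC)[CH2:9]/[CH:2]=[CH:5]/C.C[CH:7]=[O:4]`

I start with the ring. Six atoms take part: B8, C9, C2, C5, C7 and O4. In the transition state they close into a ring of six atoms, and its shape is a boat.

Let me set down the two partners. One is `CO[B:8](OC)[CH2:9]/[CH:2]=[CH:5]/C`. In it B8 carries two methoxy groups and the methylene carbon C9. C9 is joined to C2, C2 has a double bond to C5, and C5 bears a methyl group. The other partner is `C[CH:7]=[O:4]`, with C7 doubly bonded to O4. The product is `CO[B:8](OC)[O:4][C@H:7](C)[C@@H:5](C)[CH:2]=[CH2:9]`.

Now I go round the ring and mark each bond. C5-C7 forms. B8-O4 forms. C9-B8 breaks. C2-C9 rises to a double bond. C5-C2 drops to a single bond. O4-C7 drops to a single bond. That is the whole bookkeeping.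

What is open? Where on the path does the transition state lie? Do the bonds change together, or one after the other? How high is the barrier?

I need two conventions. On the bonds, by bond order is meant the Wiberg bond order in the IAO basis. On the energies, barriers are counted from the complex of the two partners; unless something else is named they are given in electronic energy, in the gas phase, at B3LYP-D3(BJ)/def2-SVP.

I begin at the reactant end of the stretch. I look at three distances there: boron to oxygen, carbon to carbon, and the boron-carbon bond that must go. In the calculation, at 1% of the stretch of the path in which the bonds change the electronic energy at B3LYP-D3(BJ)/def2-SVP in the gas phase is 5.6 kcal/mol above the complex of the two partners, with C5-C7 at 2.88 Å (bond order 0.02), B8-O4 at 2.24 Å (0.14), C9-B8 at 1.62 Å (0.91).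

Next I move to the middle of the stretch. The same three bonds are what I watch, with the energy beside them. The computed path says that at 50% of that stretch the energy is 15.2 kcal/mol, with C5-C7 at 2.32 Å (bond order 0.25), B8-O4 at 1.59 Å (0.65), C9-B8 at 1.75 Å (0.70).

Where is the top? The transition state lies at 54% of the stretch of the path in which the bonds change. As for its character, judged by how far the bond changes have come, the transition state is central.

I stop at the top and ask which bond has come how far. Boron and oxygen against the new carbon-carbon bond: at the transition state, C5-C7 is less advanced than B8-O4. Boron and oxygen against the old bond at boron: B8-O4 is further along than C9-B8 at the transition state.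

Now the sequence over the whole path. I take the halfway marks one at a time. For the boron-oxygen bond, B8-O4 is half changed at 43% of the stretch of the path in which the bonds change. For the bond that boron gives up, C9-B8 is half changed at 65% of that stretch. For this pair the computed sequence is clear: along the path B8-O4 changes before C9-B8.

Is there a break in the path, a resting place between these events? The path has a single stage.

Now the height. The top of this path stands for a barrier of 15.5 kcal/mol in electronic energy above the complex of the two partners at B3LYP-D3(BJ)/def2-SVP in the gas phase. On the same geometries the second method yields a barrier of 19.3 kcal/mol in electronic energy above the complex of the two partners at ωB97M-V/def2-TZVP//B3LYP-D3(BJ)/def2-SVP in the gas phase.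

One pair is left: the new carbon-carbon bond and the breaking bond at boron. How do these two stand to each other? For the carbon-carbon bond, C5-C7 is half changed at 63% of the stretch of the path in which the bonds change, and along the path C5-C7 and C9-B8 change together.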